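In the diene `F/[CH:3]=[CH:7]/[CH:5]=[CH2:1]`, a fluorine stands on one end, C3, and the other end, C1, is a methylene. The aldehyde `c1coc(C[CH:4]=[O:6])c1` has a methylene on its carbonyl carbon C4, and this methylene bears a 2-furyl ring. In the aldehyde `CN(C)C(=O)C[CH:4]=[O:6]`, the same methylene bears a dimethylcarbamoyl group instead. Nothing else differs between the two reactions. Drawn for the 2-furyl member, the reaction is `F/[CH:3]=[CH:7]/[CH:5]=[CH2:1].c1coc(C[CH:4]=[O:6])c1>>F[C@@H:3]1[CH:7]=[CH:5][CH2:1][O:6][C@@H:4]1Cc1ccco1`. Two bonds form, C3-C4 and C1-O6, while C4-O6, C3-C7 and C1-C5 drop to single bonds and C7-C5 rises to a double bond. The varied group stands on no atom that gains or loses a bond; its point of attachment is the carbon next to C4.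

The forecaster reasoned that neither group was conjugated with the carbonyl. It argued that the dimethylcarbamoyl group would pull electron density away from C4 through the methylene. That pull should lower the accepting orbital of the carbonyl and make the aldehyde a better partner for the diene. The forecaster thought that the furyl ring would do little to activate the aldehyde. The forecaster concluded that the dimethylcarbamoyl member would have the lower barrier, and that the intervening methylene would limit the gap.

The level is ωB97M-V/def2-TZVP//B3LYP-D3(BJ)/def2-SVP in the gas phase, the energies are given in electronic energy and a barrier is counted from the separated molecules, unless something else is named. As for the direction of the effect, the blind forecast that the dimethylcarbamoyl member would have the lower barrier holds: the barrier in electronic energy above the separated molecules at ωB97M-V/def2-TZVP//B3LYP-D3(BJ)/def2-SVP in the gas phase for the 2-furyl member, 25.0 kcal/mol, is higher than that for the dimethylcarbamoyl member, 23.8 kcal/mol. The blind forecast of 1.5 kcal/mol for the gap by which the dimethylcarbamoyl member would lie below the other, both barriers taken in electronic energy above the separated molecules at ωB97M-V/def2-TZVP//B3LYP-D3(BJ)/def2-SVP in the gas phase, came out 0.3 kcal/mol too large, which counts as a hit. In the calculation, the barrier in electronic energy above the separated molecules at ωB97M-V/def2-TZVP//B3LYP-D3(BJ)/def2-SVP in the gas phase of the 2-furyl member lies 1.2 kcal/mol above that of the dimethylcarbamoyl member.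

The transition state of each member is endo, and in each the reacting atoms form a ring of six atoms. The varied group stands next to C4. The next bond to ask about is C3-C4, the new bond at that atom. The optimised structures give this comparison: C3-C4 at the transition state of the dimethylcarbamoyl member, 1.98 Å, is shorter than that bond at the transition state of the 2-furyl member, 2.03 Å. Then the other forming bond: C1-O6 at the transition state of the 2-furyl member, 2.02 Å, is shorter than that bond at the transition state of the dimethylcarbamoyl member, 2.09 Å.

Progress along these bonds needs a measure, and by bond order is meant the Wiberg bond order in the IAO basis, at B3LYP-D3(BJ)/def2-SVP. For the dimethylcarbamoyl member alone, at the transition state of the dimethylcarbamoyl member, C1-O6 is less advanced than C3-C4. Across the pair, the mean share of their change in bond order that the two forming bonds have made at the transition state of the dimethylcarbamoyl member, 42%, and that at the transition state of the 2-furyl member, 42%, are about the same. For the evenness of the change, the synchronicity at the transition state of the 2-furyl member, 0.90, is larger than that at the transition state of the dimethylcarbamoyl member, 0.81. Along the path, the transition state is central in both members.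

The step ends at the ring products, and here the reaction energy in electronic energy between the separate, relaxed molecules of the two sides at ωB97M-V/def2-TZVP//B3LYP-D3(BJ)/def2-SVP in the gas phase for the dimethylcarbamoyl member, -30.2 kcal/mol, is lower than that for the 2-furyl member, -28.1 kcal/mol. Computed on the same geometries, the barrier in electronic energy above the separated molecules at B3LYP-D3(BJ)/def2-SVP in the gas phase for the dimethylcarbamoyl member, 17.1 kcal/mol, is lower than that for the 2-furyl member, 19.4 kcal/mol.

Does the C1-O6 distance at the transition state go along with the barrier in this pair?

In this pair the lower barrier in electronic energy above the separated molecules at ωB97M-V/def2-TZVP//B3LYP-D3(BJ)/def2-SVP in the gas phase goes with the longer C1-O6 distance at the transition state.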